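`C[N@@H+:6](c1ccc(Cl)cc1)[BH3-:9].O=[C:1]=[O:3]`

Four bonds have to change. H6-O3 forms and H9-C1 forms. H6-N6 breaks and B9-H9 breaks. Two bonds form, two break, and two hydrogens move. The reaction as drawn: `C[N@@H+:6](c1ccc(Cl)cc1)[BH3-:9].O=[C:1]=[O:3]>>C[N:6](c1ccc(Cl)cc1)[BH2:9].O=[CH:1][OH:3]`. As drawn, from left to right, this step is a transfer of two hydrogens from an amine borane to carbon dioxide.

I read the left side atom by atom. N6 carries H6, a methyl group, a chlorophenyl ring and B9. B9 carries H9 and two further hydrogens. N6 has the formal plus charge, B9 the formal minus charge. In the carbon dioxide, C1 stands between O3 and a second oxygen, with a double bond to each. Now the right side. The former H9 stands on C1 and the former H6 stands on O3. C1-O3 drops to a single bond. The second oxygen keeps its double bond to C1. N6 and B9 are still joined, and neither formal charge remains. So H6 travels from N6 to O3, and H9 travels from B9 to C1. Each hydrogen has its own origin and its own target. Both targets are neighbouring atoms of one small molecule.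

I settle my terms now, then I walk the path. The level is B3LYP-D3(BJ)/def2-SVP in the gas phase, the energies are given in electronic energy and a barrier is counted from the complex of the two partners, unless something else is named. Bond orders are Wiberg bond orders in the IAO basis and charges are IAO charges.

Where does the transition state lie? The transition state is reached at 48% of the stretch of the path in which the bonds change. How far have the bond changes come there? Judged by how far the bond changes have come at the transition state, 57% on average (under 40% early, over 60% late), the transition state is central; the per cent of the stretch says where it lies on the way, which is another measure. I turn to the four bonds around H6 and H9 at that spot. Once 48% of the stretch of the path in which the bonds change lies behind, the electronic energy at B3LYP-D3(BJ)/def2-SVP in the gas phase has come to 23.0 kcal/mol above the complex of the two partners; H6-O3 measures 1.25 Å (bond order 0.40), H9-C1 measures 1.24 Å (0.60), H6-N6 measures 1.24 Å (0.46), B9-H9 measures 1.53 Å (0.33). The climb to this spot is a barrier that comes to 23.0 kcal/mol in electronic energy above the complex of the two partners at B3LYP-D3(BJ)/def2-SVP in the gas phase. Beside it stands a barrier that comes to 28.8 kcal/mol in electronic energy above the complex of the two partners at ωB97M-V/def2-TZVP//B3LYP-D3(BJ)/def2-SVP in the gas phase.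

Do H6-O3 and H6-N6 change together or one after the other? Along the path H6-O3 and H6-N6 change together. And where do the two bonds at H9 reach their midpoints? B9-H9 reaches half of its change at 41% of the stretch of the path in which the bonds change, and H9-C1 reaches half of its change at 42% of that stretch. Which has come further at the transition state, H9-C1 or H6-N6? At the transition state, H9-C1 is further along than H6-N6.

I commit to that and move on. Next I look at H6-N6 and B9-H9, then at H6-O3 and H9-C1. Once 77% of the stretch of the path in which the bonds change lies behind, the electronic energy at B3LYP-D3(BJ)/def2-SVP in the gas phase has come to 13.2 kcal/mol above the complex of the two partners; H6-O3 measures 0.99 Å (bond order 0.74), H9-C1 measures 1.12 Å (0.82), H6-N6 measures 1.74 Å (0.10), B9-H9 measures 1.82 Å (0.10). At 77% of that stretch the path is not yet at its end: the energy there lies 11.1 kcal/mol above the minimum at the product end of the path. The whole path carries a reaction energy of 2.1 kcal/mol in electronic energy between the minima at the two ends of the path at B3LYP-D3(BJ)/def2-SVP in the gas phase.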